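In `C/[N+:1]([CH2-:5])=[CH:2]/[C:8](C)=O.C/[CH:4]=[CH:6]\OC(F)(F)F>>C[N:1]1[CH2:5][C@@H:6](OC(F)(F)F)[C@@H:4](C)[C@H:2]1[C:8](C)=O`, C2 carries an acetyl group, C5 is a bare methylene end, and N1 between them bears a methyl group. On the other partner, C4 carries a methyl group and C6 a trifluoromethoxy group. The new bonds are C2-C4 and C5-C6.

As drawn, from left to right, this step is a 1,3-dipolar cycloaddition of an azomethine ylide to an alkene.

What should the structures lead one to expect? The forecaster reasoned, probably mistakenly, that the pairing of C2 with C4 and of C5 with C6 would suit the polarities of the partners; in the usual picture the enolate-like C2 and the enol ether's C4 are both nucleophilic ends. It judged that the trifluoromethyl group would weaken the donation of the ether oxygen and leave that supposed polar pairing imperfect. The forecaster argued that the ylide would be a reactive dipole, yet substitution on both alkene carbons should add to the climb. For the overall change, the forecaster reasoned that two sigma bonds would replace two pi bonds and that the charge-separated ylide would be quenched into a neutral ring. It expected the acetyl stabilization of the ylide, the lost enol ether conjugation and the adjacent ring substituents to trim that release.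

How high is the barrier? Energies are given in electronic energy at ωB97M-V/def2-TZVP//B3LYP-D3(BJ)/def2-SVP in the gas phase and a barrier is counted from the separated molecules, unless something else is named. The calculation finds a barrier of 7.8 kcal/mol at ωB97M-V/def2-TZVP//B3LYP-D3(BJ)/def2-SVP in the gas phase, in electronic energy, above the separated molecules. The blind forecast of 11.0 kcal/mol for the barrier in electronic energy above the separated molecules at ωB97M-V/def2-TZVP//B3LYP-D3(BJ)/def2-SVP in the gas phase lies 3.2 kcal/mol over the calculated value.

What does zero-point energy change? Going from electronic energy to electronic energy with zero-point energy at B3LYP-D3(BJ)/def2-SVP in the gas phase raises the barrier, counted from the separated molecules, by 1.2 kcal/mol. With it the climb comes out as a barrier of 9.0 kcal/mol at ωB97M-V/def2-TZVP//B3LYP-D3(BJ)/def2-SVP in the gas phase, in electronic energy with zero-point energy, above the separated molecules.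

And enthalpy? Going from electronic energy to enthalpy at B3LYP-D3(BJ)/def2-SVP in the gas phase moves the barrier, counted from the separated molecules, by 0.6 kcal/mol: the two values count as about the same. The enthalpy figure is a barrier of 8.4 kcal/mol at ωB97M-V/def2-TZVP//B3LYP-D3(BJ)/def2-SVP in the gas phase, in enthalpy, above the separated molecules.

What happens in free energy? Going from electronic energy to free energy (harmonic, 1 atm) at B3LYP-D3(BJ)/def2-SVP in the gas phase raises the barrier, counted from the separated molecules, by 15.1 kcal/mol. The climb here stands at a barrier of 22.9 kcal/mol at ωB97M-V/def2-TZVP//B3LYP-D3(BJ)/def2-SVP in the gas phase, in free energy (harmonic, 1 atm), above the separated molecules.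

How are the soft vibrations treated? The treatment of low modes after Grimme gives each vibration an entropy between that of a harmonic oscillator and that of a free rotor, the softer the vibration the closer to the rotor, while zero-point energy and enthalpy stay harmonic. This treatment yields a barrier of 23.5 kcal/mol at ωB97M-V/def2-TZVP//B3LYP-D3(BJ)/def2-SVP in the gas phase, in free energy (low modes after Grimme, 1 atm), above the separated molecules.

The standard state comes next, and for it the calculation has a barrier of 21.0 kcal/mol at ωB97M-V/def2-TZVP//B3LYP-D3(BJ)/def2-SVP in the gas phase, in free energy (harmonic, 1 M), above the separated molecules and a barrier of 21.6 kcal/mol at ωB97M-V/def2-TZVP//B3LYP-D3(BJ)/def2-SVP in the gas phase, in free energy (low modes after Grimme, 1 M), above the separated molecules.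

From where is the climb counted? All of these values start from the separated molecules. The complex of the two partners offers a second start, with a barrier of 14.5 kcal/mol at ωB97M-V/def2-TZVP//B3LYP-D3(BJ)/def2-SVP in the gas phase, in electronic energy, above the complex of the two partners. The same start carries a barrier of 16.7 kcal/mol at ωB97M-V/def2-TZVP//B3LYP-D3(BJ)/def2-SVP in the gas phase, in free energy (low modes after Grimme, 1 atm), above the complex of the two partners. Counted from the complex of the two partners the barrier in electronic energy at B3LYP-D3(BJ)/def2-SVP in the gas phase is 9.3 kcal/mol higher than counted from the separated molecules. The depth of the complex is no sharp number here: in a double-zeta basis close partners borrow each other's basis functions, and that lowers both the complex and the transition state by a few kcal/mol against the separated molecules.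

Where does the step lead? The path has a reaction energy of -36.3 kcal/mol at B3LYP-D3(BJ)/def2-SVP in the gas phase, in electronic energy, between the minima at the two ends of the path. It also has a reaction energy of -44.9 kcal/mol at ωB97M-V/def2-TZVP//B3LYP-D3(BJ)/def2-SVP in the gas phase, in electronic energy, between the minima at the two ends of the path. The two sides show a reaction energy of -57.4 kcal/mol at ωB97M-V/def2-TZVP//B3LYP-D3(BJ)/def2-SVP in the gas phase, in electronic energy, between the separate, relaxed molecules of the two sides. The blind forecast of -42.0 kcal/mol for the reaction energy in electronic energy between the separate, relaxed molecules of the two sides at ωB97M-V/def2-TZVP//B3LYP-D3(BJ)/def2-SVP in the gas phase lies 15.4 kcal/mol over the calculated value.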